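The question is how high the barrier of the step `c1(-c2nc3c(ccc(c3)C)[nH]2)n[nH]cc1Nc1nc(n[c:5](c1)[Cl:4])SC.C1CCC[NH:9]1>>c1(SC)n[c:5]([NH+:9]2CCCC2)cc(Nc2c(-c3[nH]c4ccc(C)cc4n3)n[nH]c2)n1.[Cl-:4]` lies and how long its two changing bonds are at the transition state.

At first sight of the structures the forecaster reasoned that no base was present, so N9 would keep its proton. Two neutral molecules would then give a cationic ring and a chloride ion. In kind, the step is an attack of a neutral amine on a heteroaryl carbon that carries chlorine. Between the reactants and the products C5-N9 forms and C5-Cl4 breaks.

In the gas phase the forecaster judged this charge separation to be the main cost. The forecaster assumed that the only relief would be electrostatic attraction to the departing chloride. The forecaster argued that the two ring nitrogens would activate the ring, but that the amino substituent across it would feed electrons into the positions that would have to accept negative charge. The methylthio group was thought to offer little help. The forecaster concluded that the ring would be deactivated.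

For the transition state the forecaster reasoned that the amine would have to push electron density into the ring before the chloride could leave. C5-N9 should be strongly shortened but should remain longer than a normal single bond. C5-Cl4 should be clearly stretched, with the chloride expected to lean toward the hydrogen on N9. The forecaster reasoned that the charge separation in the gas phase and the deactivated ring would make the electronic barrier costly. Bringing two molecules together at standard pressure would add a further cost in free energy.

The source of energies and coordinates is a neural network potential, OrbMol v2. The scale is gas-phase free energy (low modes after Grimme, at 298 K and 1 atm), from the separated molecules. The step has a 29.0 kcal/mol barrier, and the blind forecast of 38.0 kcal/mol for the barrier lies 9.0 kcal/mol over the calculated value. The path started from a single initial conformer.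

Now the geometry of the saddle point. GFN2-xTB gave the Wiberg bond orders and the charges. The new bond has a C5-N9 bond order of 0.55 at the transition state. The calculation sets a C5-N9 distance of 1.46 Å in the path's last minimum beside C5-N9 at 1.74 Å at the transition state. The forecast of 1.70 Å for C5-N9 is 0.04 Å shorter than the calculated value.

The bond to chlorine has a C5-Cl4 bond order of 0.80. Its length appears as a C5-Cl4 distance of 1.73 Å at the reactant end beside C5-Cl4 measuring 1.87 Å at the saddle point. The guess of 2.30 Å for C5-Cl4 is 0.43 Å longer than the calculated value. The potential approximates ωB97M-V in def2-TZVPD. To agree with DFT on similar steps, the energy of the saddle point was lowered by three tenths of a kcal/mol.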